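What sits on or next to the reacting atoms in `C[C:3]#[N+:6][CH2-:2].C[C:8]#[C:1]CC#N>>C[C:3]1=[N:6][CH2:2][C:1](CC#N)=[C:8]1C`? In the left partner C3 carries a methyl group and is joined through N6 to the methylene end C2; N6 bears the formal positive charge and C2 the negative one. In the alkyne C8 carries a methyl group and C1 a cyanomethyl group, so the cyano group stands one carbon away from the triple bond. C3-C8 forms and C2-C1 forms in the same step, while C8-C1 and C3-N6 are each drawn triple on the left and double on the right. The product on the right is a five-membered ring. As drawn, from left to right, this step is a 1,3-dipolar cycloaddition of a nitrile ylide to an alkyne.

How high should the barrier be, with nothing but these structures to go on? The forecaster reasoned that a ylide of this kind should have a high-lying filled orbital. It reasoned that such a dipole should add readily even to an alkyne with no strong acceptor on the triple bond. It expected the distant cyano group to activate the alkyne only mildly. It expected a low barrier that would still carry a cost from the substituents on both alkyne ends. The forecaster reasoned that an alkyne pi bond and a charge-separated ylide would be traded for two carbon-carbon sigma bonds and a neutral imine. It expected a strongly negative reaction energy.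

Before any barrier is quoted, the convention has to be settled: unless the sentence names something else, read every energy as electronic energy at ωB97M-V/def2-TZVP on geometries from B3LYP-D3(BJ)/def2-SVP in the gas phase and every barrier as measured from the separated molecules. The calculation arrives at a barrier that comes to 8.7 kcal/mol above the separated molecules, in electronic energy at ωB97M-V/def2-TZVP//B3LYP-D3(BJ)/def2-SVP in the gas phase. On the height of the climb, the blind forecast of 11.0 kcal/mol for the barrier in electronic energy above the separated molecules at ωB97M-V/def2-TZVP//B3LYP-D3(BJ)/def2-SVP in the gas phase lies 2.3 kcal/mol over the calculated value.

Is the separated pair the only sensible place to begin the count? The partners also form a complex, and from there the step shows a barrier that comes to 13.3 kcal/mol above the complex of the two partners, in electronic energy at ωB97M-V/def2-TZVP//B3LYP-D3(BJ)/def2-SVP in the gas phase. How far apart do the two zeros lie? Counted from the complex of the two partners the barrier in electronic energy at B3LYP-D3(BJ)/def2-SVP in the gas phase is 6.0 kcal/mol higher than counted from the separated molecules. One caution: in a basis of this size each partner borrows the other's basis functions once the two are close, which lowers the complex and the transition state by a few kcal/mol against the separated molecules (basis-set superposition).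

What happens if the geometries stay and only the method for the energy is exchanged? With the saddle point and the minima on both sides kept as optimised at B3LYP-D3(BJ)/def2-SVP, the barrier in electronic energy above the separated molecules in the gas phase comes to 6.1 kcal/mol at B3LYP-D3(BJ)/def2-SVP, 6.5 kcal/mol at M06-2X/6-31G(d), 8.2 kcal/mol at ωB97X-D/def2-SVP, 9.9 kcal/mol at ωB97X-D/def2-TZVP and 8.7 kcal/mol at ωB97M-V/def2-TZVP. Each value can then be set beside the reference. With B3LYP-D3(BJ)/def2-SVP as the reference, M06-2X/6-31G(d)//B3LYP-D3(BJ)/def2-SVP moves the barrier, counted from the separated molecules, by no more than 0.4 kcal/mol, in electronic energy in the gas phase: the two values count as about the same. Then, with B3LYP-D3(BJ)/def2-SVP as the reference, ωB97X-D/def2-SVP//B3LYP-D3(BJ)/def2-SVP gives a barrier, counted from the separated molecules, that is 2.1 kcal/mol higher, in electronic energy in the gas phase. Finally, with B3LYP-D3(BJ)/def2-SVP as the reference, ωB97X-D/def2-TZVP//B3LYP-D3(BJ)/def2-SVP gives a barrier, counted from the separated molecules, that is 3.8 kcal/mol higher, in electronic energy in the gas phase.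

Does a continuum around the molecules change the count? Going from the gas phase to a conductor-like polarizable continuum model of acetonitrile at B3LYP-D3(BJ)/def2-SVP, in electronic energy, raises the barrier, counted from the separated molecules, by 1.3 kcal/mol, and going from the gas phase to the SMD (solvation model based on density) continuum model of acetonitrile at B3LYP-D3(BJ)/def2-SVP, in electronic energy, raises the barrier, counted from the separated molecules, by 1.9 kcal/mol. Going from the gas phase to a conductor-like polarizable continuum model of toluene at B3LYP-D3(BJ)/def2-SVP, in electronic energy, moves the barrier, counted from the separated molecules, by 0.7 kcal/mol: the two values count as about the same, and going from the gas phase to the SMD (solvation model based on density) continuum model of toluene at B3LYP-D3(BJ)/def2-SVP, in electronic energy, raises the barrier, counted from the separated molecules, by 1.6 kcal/mol.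

Where does the step lead? The path ends with a -92.1 kcal/mol reaction energy between the minima at the two ends of the path, in electronic energy at ωB97M-V/def2-TZVP//B3LYP-D3(BJ)/def2-SVP in the gas phase. The reference has a -86.8 kcal/mol reaction energy between the minima at the two ends of the path, in electronic energy at B3LYP-D3(BJ)/def2-SVP in the gas phase. The two sides show a -97.1 kcal/mol reaction energy between the separate, relaxed molecules of the two sides, in electronic energy at ωB97M-V/def2-TZVP//B3LYP-D3(BJ)/def2-SVP in the gas phase. The blind forecast of -72.0 kcal/mol for the reaction energy in electronic energy between the separate, relaxed molecules of the two sides at ωB97M-V/def2-TZVP//B3LYP-D3(BJ)/def2-SVP in the gas phase lies 25.1 kcal/mol over the calculated value.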